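Good morning, everyone; put this drawing in front of you and read it with me: `O=C1CC[N+:4](=[CH2:1])[N-:8]1.C[Se][CH:5]=[CH2:9]>>C[Se][C@H:5]1[N:8]2C(=O)CC[N:4]2[CH2:1][CH2:9]1`. The partner on the left is a five-membered ring with a carbonyl group in it. Now go round that ring by its labels. N4 carries the positive charge, and it holds a double bond out to C1, a methylene carbon outside the ring. N8 is bonded to N4, carries the negative charge, and is also bonded to the carbonyl carbon. So you have C1, N4 and N8 in a row, with the charges on the two nitrogens. The two ring carbons between N4 and the carbonyl carbon are methylene groups. Now the partner on the right. C5 bears the methylseleno group, with selenium bonded straight to it, and C9 is the methylene end of the double bond. As drawn, from left to right, this step is a 1,3-dipolar cycloaddition of an azomethine imine to an alkene.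

Compare the two sides of the arrow. Two bonds form: C1-C9 and N8-C5. C1-N4 drops to a single bond, and C9-C5 drops to a single bond. Follow the atoms round and you get C1, C9, C5, N8, N4 and back to C1, so a ring closes on those atoms. The product has two five-membered rings that share both nitrogens. The methylseleno group stays on C5.

That much the drawing gives you for free. The path itself takes a calculation, and you need two conventions for the walk. What follows is electronic energy at B3LYP-D3(BJ)/def2-SVP in the gas phase, with each barrier counted from the complex of the two partners, wherever nothing else is named. Also, the bond orders are of Wiberg's kind, in the IAO basis.

Put your finger on C1 and C9, then on N8 and C5. In the calculation, at 1% of the stretch of the path in which the bonds change, the electronic energy at B3LYP-D3(BJ)/def2-SVP in the gas phase is 4.2 kcal/mol above the complex of the two partners, with C1-C9 at 2.72 Å (bond order 0.07), N8-C5 at 2.76 Å (0.04).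

Where does the transition state lie? The transition state is reached at 36% of the stretch of the path in which the bonds change. How high is the pass at that point? The calculation gives a 10.6 kcal/mol barrier at B3LYP-D3(BJ)/def2-SVP in the gas phase, in electronic energy, above the complex of the two partners. Next to it stands a 15.1 kcal/mol barrier at ωB97M-V/def2-TZVP//B3LYP-D3(BJ)/def2-SVP in the gas phase, in electronic energy, above the complex of the two partners. Is that transition state early or late? Early or late is judged here by the bond orders: on average the two forming bonds have come 33% of their way at the transition state (early under 40%, late over 60%), which makes it early; the place on the way, in per cent of the stretch, is a second measure. Which of C1-C9 and N8-C5 has come further at that point? At the transition state, C1-C9 is further along than N8-C5. And do these two bonds change together, or one after the other? Along the path N8-C5 lags behind C1-C9. Take the two in turn: C1-C9 is half changed at 39% of the stretch of the path in which the bonds change, and N8-C5 is half changed at 68% of that stretch.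

Stay with C1-C9 and N8-C5 and read the next point along. On the computed path, at 51% of the stretch of the path in which the bonds change, the electronic energy at B3LYP-D3(BJ)/def2-SVP in the gas phase is 5.9 kcal/mol above the complex of the two partners, with C1-C9 at 1.77 Å (bond order 0.76), N8-C5 at 2.37 Å (0.34). The path goes on beyond the point at 51% of that stretch: the energy there is still 39.1 kcal/mol above the minimum at the product end of the path. Over the whole step, the calculation finds a reaction energy of -33.2 kcal/mol at B3LYP-D3(BJ)/def2-SVP in the gas phase, in electronic energy, between the minima at the two ends of the path.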